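Read the drawing first: `c1(Cl)cccc(-n2c(N)nc3c2cccc3)[c:4]1[O-:5].[CH3:6][Cl:8]>>c1c(-n2c(nc3ccccc23)N)[c:4]([O:5][CH3:6])c(cc1)Cl.[Cl-:8]`. The substrate carries its negative charge on O5, which sits on the ring carbon C4. One carbon next to C4 bears a chlorine, and the other bears a ring nitrogen of the aminobenzimidazole. The amino group of that unit sits on the carbon between its two ring nitrogens. The chloromethane offers C6, a methyl carbon with three hydrogens and Cl8. The new bond is O5-C6 and the bond lost is C6-Cl8, with Cl8 leaving as chloride. What happens here is a substitution of halide by an aryloxide.

The forecaster pictured O5 attacking C6 opposite the chlorine. The forecaster reasoned that the ring would spread the charge of O5 and that the neighbouring chlorine would draw off further density. The forecaster judged this oxygen a much weaker attacker than a simple alkoxide. The forecaster expected the amino hydrogens to reach toward the oxygen and to hold its charge. That hold should weaken as O5 commits to C6. The methyl carbon should be an undemanding target. The forecaster inferred its figure for the barrier from these points. The forecaster reasoned that the step should release energy and that its transition state should be somewhat early to central. The forecaster argued that a weak attacker would need considerable stretching of C6-Cl8. It expected O5-C6 to remain well beyond its final length.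

Now the geometry. For reference, the computation shows C6-Cl8 of length 1.80 Å at the path's start and O5-C6 at 1.47 Å at the product end of the path. The optimised saddle structure shows O5-C6 at 1.87 Å and C6-Cl8 at 2.39 Å in the transition state. For the forming bond, the guess of 1.95 Å for O5-C6 is 0.08 Å longer than the calculated value. The guess of 2.15 Å for C6-Cl8 is 0.24 Å shorter than the calculated value.

How much bonding do those lengths carry? Wiberg bond orders and charges come from GFN2-xTB. In those terms the structure has a bond order of 0.48 for O5-C6 at the saddle point and a bond order of 0.37 for C6-Cl8.

Which partner gives electrons? The substrate has given up charge at the transition state, and the chloromethane has taken up charge at the transition state.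

How high does the barrier lie? Counting starts at the complex of the two partners, with gas-phase electronic energy, if nothing else is said. OrbMol v2 (a neural network potential) supplied structures and energies. This step carries a 23.3 kcal/mol barrier. The blind forecast of 19.0 kcal/mol for the barrier lies 4.3 kcal/mol under the calculated value. The barrier is that of a single starting conformer. The potential was fitted to ωB97M-V in def2-TZVPD.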